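`C[C@@]1(S(C)(=O)=O)C[C@:6]2(C)[N:7]=[N:4][C@H:2]1[N:5]=[N:9]2>>C[C@@]1(S(C)(=O)=O)C[C:6](C)=[N:7][N:4]=[CH:2]1.[N:5]#[N:9]`

`CC1(C)C[C@@:6]2(C)[N:7]=[N:4][C@@H:2]1[N:5]=[N:9]2>>CC1(C)C[C:6](C)=[N:7][N:4]=[CH:2]1.[N:5]#[N:9]`

As drawn, from left to right, either reaction is a retro-Diels-Alder loss of dinitrogen from the bridged adduct of an azine and an alkene or allene.

One group is changed between the two structures: the methylsulfonyl member has a methylsulfonyl group where the methyl member has a methyl group. Each reactant is a bridged bicycle with two bridgehead carbons: C2, which carries a hydrogen, and C6, which carries a methyl group. Three two-atom bridges join them. In one, N4 is bonded to C2 and N7 to C6; in another, N5 is bonded to C2 and N9 to C6. Each of these nitrogen bridges holds a nitrogen-nitrogen double bond. The third bridge runs from C6 through a methylene carbon to a quaternary carbon bonded to C2. That quaternary carbon carries the changed group and, in both members, a further methyl group. It has no label, and none of its bonds is made or broken: the changed group sits on the atom next to C2.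

In both reactions, C6-N9 and N5-C2 break, and no pair of separate atoms becomes bonded. C6-N7 rises to a double bond, and C2-N4 rises to a double bond. N4-N7 drops to a single bond, and N9-N5 rises to a triple bond. N5 and N9 leave as dinitrogen. The other product is a six-membered cyclic azine that keeps the quaternary carbon and the changed group.

Two barriers that lie 1.0 kcal/mol or less apart count as too close to call; the numbers compared are electronic energies at B3LYP-D3(BJ)/def2-SVP; both media use one set of geometries, optimised in the gas phase; the zero of both barriers is the reactant at its lowest located minimum.

The barriers in the gas phase are 7.7 kcal/mol for the methylsulfonyl member and 9.9 kcal/mol for the methyl member; between the two lies a gap of 2.2 kcal/mol, the methylsulfonyl member being the lower.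

In a conductor-like polarizable continuum model of toluene the barrier is 7.7 kcal/mol for the methylsulfonyl member and 9.9 kcal/mol for the methyl member; between the two lies a gap of 2.2 kcal/mol, the methylsulfonyl member being the lower.

The change from the gas phase to the conductor-like model of toluene moves the methylsulfonyl member's barrier by 0.0 kcal/mol and the methyl member's by 0.0 kcal/mol: taken as the methyl member's barrier less the methylsulfonyl member's, the gap is +2.2 kcal/mol before the change and after, the same to the tenth.

With 416 pairs of 385 reactions of this class counted, 1.0 kcal/mol is the median size of a barrier's move and 0.1 kcal/mol that of a gap's; eight of ten gaps move by 0.2 kcal/mol or less; the order that is called in the gas phase, in 71 pairs, stands in the conductor-like model of toluene in 58, is turned round in none and is too close to call in 13; this pair is among those counted.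

Where a further pair of the class comes in, the gap in the gas phase stands for the gap in the conductor-like model of toluene, give or take 0.2 kcal/mol in eight cases of ten; against a gap's 0.1 kcal/mol, a barrier's own median move is 1.0 kcal/mol: twice as much or more; the 0.2 kcal/mol comes from the spread of the gaps' moves and says nothing of the error of the continuum model.

The gap of this pair moves by 0.0 kcal/mol, which lies within the 0.2 kcal/mol that covers eight cases of ten; the pair's order holds: the methylsulfonyl member has the lower barrier in the gas phase and in the conductor-like model of toluene.

How often such an estimate holds was counted on some computed cases of the class; for further cases it may hold less often.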